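`C[C:4]([CH:8]=[CH2:3])=[CH2:5].Fc1cccc(C[CH:7]=[O:9])c1`

What does trading the methyl group on C4 of the diene for a trifluoromethyl group do to the barrier, and which of the two new bonds shows it?

Start from the drawing of the methyl case: `C[C:4]([CH:8]=[CH2:3])=[CH2:5].Fc1cccc(C[CH:7]=[O:9])c1>>C[C:4]1=[CH:8][CH2:3][C@H:7](Cc2cccc(F)c2)[O:9][CH2:5]1`. The partners are the diene `C[C:4]([CH:8]=[CH2:3])=[CH2:5]` and the aldehyde `Fc1cccc(C[CH:7]=[O:9])c1`. Reading the labels: C3-C7 forms, C5-O9 forms, and a six-membered ring closes with O9, C5, C4, C8, C3 and C7 in it. In the same step C8-C4 rises to a double bond, while C3-C8 and C4-C5 each drop to a single bond, and C7-O9 drops to a single bond as well. The second member swaps in the diene `FC(F)(F)[C:4]([CH:8]=[CH2:3])=[CH2:5]`, with the aldehyde untouched. Note where the change sits: on C4, an atom that forms neither new bond. C4 is bonded directly to C5, the diene end that takes O9. C3, the diene end that takes C7, is separated from C4 by C8.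

Open points: how does the barrier respond to a group placed there? Does C5-O9, right beside the group, look different at the transition state? Does C3-C7, at the remote diene end, look different too? Where does each reaction end up?

Conventions for the energies: the level is ωB97M-V/def2-TZVP//B3LYP-D3(BJ)/def2-SVP in the gas phase, the energies are given in electronic energy and a barrier is counted from the separated molecules, unless something else is named. In the calculation, from the methyl member to the trifluoromethyl member the barrier in electronic energy above the separated molecules at ωB97M-V/def2-TZVP//B3LYP-D3(BJ)/def2-SVP in the gas phase goes down by 3.2 kcal/mol, from 26.3 kcal/mol to 23.1 kcal/mol.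

Now the two transition states, each with the reacting atoms in a ring of six atoms and each exo. Start with the bond beside the group. How long is C5-O9 in each? C5-O9 at the transition state of the methyl member, 2.06 Å, is longer than that bond at the transition state of the trifluoromethyl member, 1.99 Å. Then the remote bond, C3-C7. The bond orders are of Wiberg's kind, in the IAO basis, at B3LYP-D3(BJ)/def2-SVP. With that settled, how far has each bond come? The two members are about the same in the C3-C7 distance, the share of its change in bond order that C3-C7 has made and the share of its change in bond order that C5-O9 has made, all at the transition state. The optimised structures have C3-C7 at 2.06 Å and C5-O9 at 2.06 Å at the transition state of the methyl member and C3-C7 at 2.08 Å and C5-O9 at 1.99 Å at the transition state of the trifluoromethyl member. As for their place on the path, the transition state is central in both members.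

Where does each step end? The reaction energy in electronic energy between the separate, relaxed molecules of the two sides at ωB97M-V/def2-TZVP//B3LYP-D3(BJ)/def2-SVP in the gas phase for the methyl member, -28.9 kcal/mol, is higher than that for the trifluoromethyl member, -30.9 kcal/mol. A second reading of the barriers: the barrier in electronic energy above the separated molecules at B3LYP-D3(BJ)/def2-SVP in the gas phase for the methyl member, 19.5 kcal/mol, is higher than that for the trifluoromethyl member, 17.1 kcal/mol.

Does the C5-O9 distance at the transition state go along with the barrier here? In this pair the lower barrier in electronic energy above the separated molecules at ωB97M-V/def2-TZVP//B3LYP-D3(BJ)/def2-SVP in the gas phase goes with the shorter C5-O9 distance at the transition state.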